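`C[C:6](=[O:9])[C:4](c1ccccn1)=[C:2]=[O:10].C[C:3]#[CH:8]`

Six members, one reaction. Let me see what sits where. The acetyl group puts a methyl on C6, and O9 is double-bonded to C6. C6 is joined to C4. C4 is double-bonded to C2, and C2 is double-bonded to O10. In the other molecule, `[CH:8]#[C:3]C`, C8 is the end that carries hydrogen and C3 is the end that carries the methyl group. The atoms I care about are O9 and C2 on one side, C8 and C3 on the other. O9-C8 forms. C2-C3 forms. I write the 2-pyridyl member out in full: `C[C:6](=[O:9])[C:4](c1ccccn1)=[C:2]=[O:10].C[C:3]#[CH:8]>>C[c:6]1[o:9][cH:8][c:3](C)[c:2](=[O:10])[c:4]1-c1ccccn1`. The product `Cc1occ(C)c(=O)c1-c1ccccn1` has a ring of six atoms, and one of them is oxygen.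

Now what differs. Only the group on C4. C4 takes part in neither new bond. It stands between C6 and C2, one bond from each. I sort the six into three sets. Three members carry a pyridine ring: `C[C:6](=[O:9])[C:4](=[C:2]=[O:10])c1ccccn1`, `C[C:6](=[O:9])[C:4](=[C:2]=[O:10])c1cccnc1` and `C[C:6](=[O:9])[C:4](=[C:2]=[O:10])c1ccncc1`. The ring nitrogen is the neighbour of the attachment carbon in the 2-pyridyl member. It is two bonds from that carbon in the 3-pyridyl member. It is three bonds from it, on the opposite side of the ring, in the 4-pyridyl member. Two members carry plain alkyl groups: `C[C:6](=[O:9])[C:4](=[C:2]=[O:10])CC(C)C` through a methylene, `C[C:6](=[O:9])[C:4](=[C:2]=[O:10])C1CCCC1` through a carbon of a five-membered ring. The remaining member, `COC(OC)[C:4](=[C:2]=[O:10])[C:6](C)=[O:9]`, has one carbon on C4 that bears two methoxy groups.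

Now the forecast made from these structures alone. The forecaster reasoned that the acylketene would be the electron-poor partner. It reasoned that the barrier would depend on how low the acceptor orbital lay. Electron-withdrawing groups on C4 should lower the barrier, and alkyl donors should raise it. The forecaster expected the 4-pyridyl ring to withdraw most strongly with its nitrogen para to the attachment point. The 2-pyridyl ring should come next with its nitrogen also in conjugation. The 3-pyridyl ring was thought to withdraw mainly by induction. The dimethoxymethyl group should help less than the pyridyls, and it should help more than an alkyl. Isobutyl should be the weaker donor as a primary group. The forecaster reasoned that cyclopentyl would be the stronger donor as a secondary group and would give the highest barrier.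

How high is the climb? Energies are given in electronic energy at ωB97M-V/def2-TZVP//B3LYP-D3(BJ)/def2-SVP in the gas phase, unless something else is named, and a barrier is counted from the separated molecules. The blind forecast that the barriers would rise in the order the 4-pyridyl member, the 2-pyridyl member, the 3-pyridyl member, the dimethoxymethyl member, the isobutyl member and the cyclopentyl member does not hold: in rising order of the barrier in electronic energy above the separated molecules at ωB97M-V/def2-TZVP//B3LYP-D3(BJ)/def2-SVP in the gas phase: the 4-pyridyl member, 24.5 kcal/mol, and the 3-pyridyl member, 25.1 kcal/mol, and the dimethoxymethyl member, 25.5 kcal/mol, about the same; the isobutyl member, 26.7 kcal/mol, and the cyclopentyl member, 26.9 kcal/mol, about the same; the 2-pyridyl member, 28.0 kcal/mol. The width of the whole series comes to a range of 3.5 kcal/mol between the lowest and the highest value of the barrier in electronic energy above the separated molecules at ωB97M-V/def2-TZVP//B3LYP-D3(BJ)/def2-SVP in the gas phase in the series.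

I want to see the new bonds at the saddle point. The bond orders are of Wiberg's kind, in the IAO basis and the charges are IAO charges, at B3LYP-D3(BJ)/def2-SVP. The transition state is early in all six members. One optimised structure has O9-C8 at 2.18 Å and C2-C3 at 2.05 Å at the transition state of the 2-pyridyl member. O9-C8 has covered 18% of the way to its product bond order. C2-C3 has covered 34% of the way to its product bond order. A second structure has O9-C8 at 2.17 Å and C2-C3 at 2.07 Å at the transition state of the cyclopentyl member. O9-C8 has covered 18% of the way to its product bond order. C2-C3 has covered 32% of the way to its product bond order. I look at three others. C2-C3 is further along than O9-C8 at the transition state of the 4-pyridyl member. At the transition state of the 3-pyridyl member, C2-C3 is further along than O9-C8. C2-C3 is further along than O9-C8 at the transition state of the dimethoxymethyl member.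

Next, the atom that carries the group. I take the pyridyl members and note a charge of -0.24 e on C4 at the reactant end of the path for the 2-pyridyl member, a charge of -0.24 e on C4 at the reactant end of the path for the 3-pyridyl member and a charge of -0.24 e on C4 at the reactant end of the path for the 4-pyridyl member. Beside those I set a charge of -0.27 e on C4 at the reactant end of the path for the dimethoxymethyl member, a charge of -0.25 e on C4 at the reactant end of the path for the isobutyl member and a charge of -0.24 e on C4 at the reactant end of the path for the cyclopentyl member. Across the series the barrier in electronic energy above the separated molecules at ωB97M-V/def2-TZVP//B3LYP-D3(BJ)/def2-SVP in the gas phase shows no usable straight-line relation with the charge on C4 at the reactant end of the path.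

One quantity remains, the energy of the whole reaction. I begin with a reaction energy of -54.3 kcal/mol in electronic energy between the separate, relaxed molecules of the two sides at ωB97M-V/def2-TZVP//B3LYP-D3(BJ)/def2-SVP in the gas phase for the 2-pyridyl member. Next comes a reaction energy of -58.4 kcal/mol in electronic energy between the separate, relaxed molecules of the two sides at ωB97M-V/def2-TZVP//B3LYP-D3(BJ)/def2-SVP in the gas phase for the 3-pyridyl member. Then comes a reaction energy of -58.0 kcal/mol in electronic energy between the separate, relaxed molecules of the two sides at ωB97M-V/def2-TZVP//B3LYP-D3(BJ)/def2-SVP in the gas phase for the 4-pyridyl member. For the alkyl groups I note a reaction energy of -57.7 kcal/mol in electronic energy between the separate, relaxed molecules of the two sides at ωB97M-V/def2-TZVP//B3LYP-D3(BJ)/def2-SVP in the gas phase for the isobutyl member. Beside it stands a reaction energy of -57.1 kcal/mol in electronic energy between the separate, relaxed molecules of the two sides at ωB97M-V/def2-TZVP//B3LYP-D3(BJ)/def2-SVP in the gas phase for the cyclopentyl member. The remaining group gives a reaction energy of -57.5 kcal/mol in electronic energy between the separate, relaxed molecules of the two sides at ωB97M-V/def2-TZVP//B3LYP-D3(BJ)/def2-SVP in the gas phase for the dimethoxymethyl member. Does the reaction energy go along with the barrier here?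

Among the six members, in every pair that differs in both, the lower barrier in electronic energy above the separated molecules at ωB97M-V/def2-TZVP//B3LYP-D3(BJ)/def2-SVP in the gas phase goes with the lower reaction energy between the separate, relaxed molecules of the two sides; in five further pairs the barrier differs though the reaction energy does not.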